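At the reactant end of the path, no bond has started to change, and the two molecules stand as drawn on the left of the arrow. The step as a whole reads `c1csc([C:5]#[N+:4][O-:3])c1.C/[CH:7]=[CH:1]\CC#N>>C[C@@H:7]1[C:5](c2cccs2)=[N:4][O:3][C@@H:1]1CC#N`. As drawn, from left to right, this step is a 1,3-dipolar cycloaddition of a nitrile oxide to an alkene.

The nitrile oxide carries a thiophene ring, a five-membered ring with one sulfur atom, bonded through one of its carbons to C5. From C5 runs a chain of three atoms: C5 is bonded to N4, and N4 to O3. N4 bears a formal positive charge and O3 a formal negative charge. C5-N4 is drawn as a triple bond, O3-N4 as a single bond. The alkene has a double bond between C7 and C1. C7 carries a methyl group and one hydrogen; C1 carries one hydrogen and a methylene group, which in turn holds the cyano group.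

Reading across the arrow, the two ends of the chain meet the two alkene carbons: C5-C7 forms and O3-C1 forms, so two new bonds close a ring. That ring holds five atoms, namely C5, N4, O3, C1 and C7. C7-C1 drops to a single bond. C5-N4 is drawn as a double bond in the product, and O3-N4 is drawn single on both sides. The product carries no formal charges on N4 and O3. C5 holds the thiophene ring there, C7 the methyl group and C1 the methylene group with its cyano group. The thiophene ring and the cyano group are drawn alike on both sides of the arrow.

Unless something else is named, an energy here is an electronic energy at B3LYP-D3(BJ)/def2-SVP in the gas phase and a barrier is counted from the complex of the two partners. The charges are IAO charges and the bond orders are of Wiberg's kind, in the IAO basis.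

Where does the transition state lie? The transition state is reached at 33% of the stretch of the path in which the bonds change. The atoms to look at there are C5 with C7 and O3 with C1. 33% of the way along the stretch of the path in which the bonds change, the electronic energy at B3LYP-D3(BJ)/def2-SVP in the gas phase lies 15.4 kcal/mol above the complex of the two partners; C5-C7 measures 2.21 Å (bond order 0.29), O3-C1 measures 2.29 Å (0.22).

How high is the climb? The calculation gives a barrier of 15.4 kcal/mol at B3LYP-D3(BJ)/def2-SVP in the gas phase, in electronic energy, above the complex of the two partners. Beside it stands a barrier of 17.6 kcal/mol at ωB97M-V/def2-TZVP//B3LYP-D3(BJ)/def2-SVP in the gas phase, in electronic energy, above the complex of the two partners.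

How far have the two forming bonds come at the transition state? The two forming bonds have made 27% of their change in bond order at the transition state, on average: by that measure (under 40% early, over 60% late) it is early; where it lies on the way, in per cent of the stretch, is another measure. The path has a single stage.

Next, the atoms to watch are again C5 with C7 and O3 with C1. 96% of the way along the stretch of the path in which the bonds change, the electronic energy at B3LYP-D3(BJ)/def2-SVP in the gas phase lies 23.4 kcal/mol below the complex of the two partners; C5-C7 measures 1.58 Å (bond order 0.94), O3-C1 measures 1.64 Å (0.83). From the point at 96% of that stretch the energy has 14.2 kcal/mol yet to fall to the minimum at the product end of the path. The step has a -37.6 kcal/mol reaction energy at B3LYP-D3(BJ)/def2-SVP in the gas phase, in electronic energy, between the minima at the two ends of the path. On the same geometries the more reliable ωB97M-V/def2-TZVP gives this step a reaction energy of -47.3 kcal/mol.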